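Notes on the pair. Both reactions take cyclobutene, `[CH:4]1=[CH:1]CC1`, and a vinyl ketone: `[CH2:5]=[CH:6][C:7](=[O:3])c1ccco1` for the 2-furyl member and `[CH2:5]=[CH:6][C:7](=[O:3])C1CC1` for the cyclopropyl member. The chain O3, C7, C6, C5 of the ketone closes onto C4 and C1 of the alkene, so two bonds form, O3-C4 and C5-C1. C6-C7 rises to a double bond, while C5-C6, C7-O3 and C1-C4 each drop to a single bond. The only thing that varies is the group on C7, itself a reacting atom: it forms no new bond, but its bonds to O3 and C6 both change. O3 is attached directly to C7, and C5 sits two bonds away. The path taken in each member is exo, and at the transition state the reacting atoms form a ring of six atoms.

From these structures the forecaster reasoned that the furan ring would extend the conjugation of the carbonyl and lower the empty orbital of the enone. That should make the enone a better acceptor toward the alkene. The forecaster expected the furan ring to stay conjugated with the new C6-C7 double bond along the path. The cyclopropyl group was expected to raise that orbital and give a slightly poorer acceptor. The forecaster concluded that the 2-furyl member would have the lower barrier by a small margin.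

The level is ωB97M-V/def2-TZVP//B3LYP-D3(BJ)/def2-SVP in the gas phase and the energies are given in electronic energy, unless something else is named; a barrier is counted from the separated molecules. On the direction of the effect, the blind forecast that the 2-furyl member would have the lower barrier holds: the barrier in electronic energy above the separated molecules at ωB97M-V/def2-TZVP//B3LYP-D3(BJ)/def2-SVP in the gas phase for the 2-furyl member, 20.3 kcal/mol, is lower than that for the cyclopropyl member, 21.5 kcal/mol. The blind forecast of 1.5 kcal/mol for the gap by which the 2-furyl member would lie below the other, both barriers taken in electronic energy above the separated molecules at ωB97M-V/def2-TZVP//B3LYP-D3(BJ)/def2-SVP in the gas phase, came out 0.3 kcal/mol too large, which counts as a hit. Stated from one member to the other, the barrier in electronic energy above the separated molecules at ωB97M-V/def2-TZVP//B3LYP-D3(BJ)/def2-SVP in the gas phase of the 2-furyl member lies 1.2 kcal/mol below that of the cyclopropyl member.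

Now the transition states. The bond orders are of Wiberg's kind, in the IAO basis, at B3LYP-D3(BJ)/def2-SVP. The two bonds to ask about are O3-C4, at the oxygen on C7, and C5-C1, at the other end of the enone. The 2-furyl member has 2.07 Å for C5-C1 and 2.17 Å for O3-C4 at the transition state of the 2-furyl member, and the cyclopropyl member has 2.04 Å for C5-C1 and 2.19 Å for O3-C4 at the transition state of the cyclopropyl member. Within each member, at the transition state of the 2-furyl member, C5-C1 is further along than O3-C4, and at the transition state of the cyclopropyl member, O3-C4 is less advanced than C5-C1. Side by side, the two members are about the same in the O3-C4 distance, the mean share of their change in bond order that the two forming bonds have made and the synchronicity, all at the transition state. The transition state is early in both members.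

At the end of the step, the reaction energy in electronic energy between the separate, relaxed molecules of the two sides at ωB97M-V/def2-TZVP//B3LYP-D3(BJ)/def2-SVP in the gas phase for the cyclopropyl member, -32.8 kcal/mol, is higher than that for the 2-furyl member, -34.6 kcal/mol. Back at the barriers, the barrier in electronic energy above the separated molecules at B3LYP-D3(BJ)/def2-SVP in the gas phase for the cyclopropyl member, 14.9 kcal/mol, and that for the 2-furyl member, 14.2 kcal/mol, are about the same.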